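`COC[C:9]1([Cl:1])[N:6]=[N:4]1>>COC[C:9][Cl:1].[N:6]#[N:4]`

`COC(=O)OC[C:9]1([Cl:1])[N:6]=[N:4]1>>COC(=O)OC[C:9][Cl:1].[N:6]#[N:4]`

One class holds both reactions shown: taken from left to right as drawn, either one is a loss of dinitrogen from a diazirine to a carbene.

The single change between the two structures is one group: the methoxy member carries a methoxy group where the methoxycarbonyloxy member carries a methoxycarbonyloxy group. On the left-hand side of each reaction stands one molecule, a three-membered ring of C9, N6 and N4, with N6 and N4 joined by a double bond and with C9 bearing Cl1 and a methylene carbon outside the ring. On the right-hand side stand two molecules: the carbene, in which C9 is bonded to Cl1 and to that methylene carbon, and dinitrogen, made of N6 and N4. Two bonds are gone in both reactions, C9-N6 and C9-N4, and the ring is gone with them. The right-hand side has a triple bond between N6 and N4 where the left-hand side has a double bond; no pair of atoms unbonded on the left is bonded on the right. The changed group is attached to the methylene carbon on each side. It stands not on C9 but on a neighbour of C9: the methylene carbon lies between the group's oxygen and C9, in the diazirine and in the carbene alike.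

Reactants and products keep their gas-phase structures, and the solvent model is applied to these in a single-point calculation; right-hand side less left-hand side, taken between the separate, relaxed molecules of the two sides: that is either member's reaction energy; the reaction energies compared are electronic ones, from the single level B3LYP-D3(BJ)/def2-SVP; lower means more negative or less positive, and a lower member is named only where the two differ by more than 1.0 kcal/mol.

In the gas phase the methoxy member shows a reaction energy of 13.4 kcal/mol, the methoxycarbonyloxy member one of 11.4 kcal/mol; the methoxycarbonyloxy member's reaction energy is the lower of the two, by 2.0 kcal/mol.

The methoxy member has a reaction energy of 12.1 kcal/mol in a conductor-like polarizable continuum model of toluene, the methoxycarbonyloxy member one of 10.4 kcal/mol; the difference comes to 1.7 kcal/mol, and the lower value belongs to the methoxycarbonyloxy member.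

The difference, the methoxycarbonyloxy member's reaction energy less the methoxy member's, is itself a reaction energy: that of a formal exchange, the methoxycarbonyloxy member's reaction run forwards and the methoxy member's run backwards.

On going from the gas phase to the conductor-like model of toluene the reaction energy of the methoxy member shifts by -1.3 kcal/mol, the one of the methoxycarbonyloxy member by -1.0 kcal/mol; the difference was -2.0 kcal/mol and becomes -1.7 kcal/mol: a change of 0.3 kcal/mol.

From 57 reactions of this class 75 pairs were formed and counted: a reaction energy shifts by 0.9 kcal/mol in the median, a difference by 0.1 kcal/mol (sizes only); eight in ten differences change by 0.3 kcal/mol at most; 55 pairs can be ranked in the gas phase, and in the conductor-like model of toluene the ranking is unchanged in 54, reversed in none and lost, as too close, in 1; this pair was itself counted.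

For a pair of the class that was not counted, take the difference in the conductor-like model of toluene to be its value in the gas phase: within 0.3 kcal/mol of that value eight times out of ten; of the 55 ranked pairs the ranking survives in 54; the 0.1 kcal/mol of a difference compares with 0.9 kcal/mol for a reaction energy on its own: at least double; whether the continuum model is right in itself, these counts do not say.

Carried over unchanged, this pair's difference would be off by 0.3 kcal/mol, within the 0.3 kcal/mol allowed; the ranking is the same both times: the methoxycarbonyloxy member lies lower in the gas phase and in the conductor-like model of toluene.

How often such an estimate holds was counted on some computed cases of the class; for further cases it may hold less often.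

On the same geometries the more reliable ωB97M-V/def2-TZVP gives gas-phase reaction energies of +7.2 kcal/mol for the methoxy member and +5.4 kcal/mol for the methoxycarbonyloxy member.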